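The reaction as drawn is `c12c(C(C=C(C2=O)Nc2ccc(C)cc2)=O)cn[n:5]c1.[CH3:6][Br:2]>>O=C1c2c(c[n+:5]([CH3:6])nc2)C(C(Nc2ccc(C)cc2)=C1)=O.[Br-:2]`. In the substrate, N5 is one of two adjacent nitrogens in a six-membered ring; its other ring neighbour is a carbon bearing one hydrogen, and that carbon is bonded to a ring-fusion carbon. The fused second six-membered ring carries two carbonyl groups and an amino nitrogen that bears a para-methylphenyl group. In the bromomethane, C6 bears three hydrogens and Br2. N5 carries no formal charge in the reactant and a positive one in the product, where bromide stands apart as an anion. In the same step N5-C6 forms and C6-Br2 breaks. The step is a displacement of halide from an alkyl halide by the ring nitrogen of a pyridine-type ring. How high is the saddle point of this step, and how many different numbers can answer that question for one and the same structure? Which kind of energy does each number use, and from which reference is it counted? For what comes next, numbers mean gas-phase electronic energy, counted from the separate molecules, save where noted. Behind both energies and geometries stands OrbMol v2 (a neural network potential). On that footing the calculation gives the step a 28.9 kcal/mol barrier above the separate molecules, in electronic energy. The next kind of energy on hand is free energy. In the treatment of low modes after Grimme, each vibration's entropy lies between that of a harmonic oscillator and that of a free rotor, the softer the vibration, the closer to the rotor, while zero-point energy and enthalpy stay harmonic. Free energy (298 K and 1 atm, Grimme's treatment of low modes) instead of electronic energy raises the barrier from the isolated molecules by 12.1 kcal/mol. The step then carries a 41.0 kcal/mol barrier above the separated molecules, in free energy. Now the reference: from where is the barrier counted? The two partners offer a second answer beside the separated molecules. The same saddle point also carries a 32.0 kcal/mol barrier above the partners' complex, in electronic energy. The electronic barrier is 3.1 kcal/mol higher from the partners' complex than from the separated molecules. Beside these stands a 34.4 kcal/mol barrier above the complex of both partners, in free energy. The barrier is that of a single initial conformer. The potential imitates ωB97M-V in def2-TZVPD.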